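Student: What does this step do to the molecule, and how high is its barrier?

Tutor: Read the groups off the drawing, `O[C@@H]1[C@@H]2[O:7][C@@H:8]2[CH2:5]1>>O[C@H]([C@@H]1[O+:7]=[C-:8]1)[CH3:5]`: C8 carries H8 and the epoxide oxygen O7, and its neighbour C5 is a methylene carbon whose other carbon neighbour bears the hydroxyl group. The bonds that change in this step: a carbon-hydrogen bond forms, a carbon-carbon bond breaks, a carbon-hydrogen bond breaks and a carbon-oxygen single bond becomes a double bond; the members of its class, steps that start from one molecule, drawn from two public data sets and recomputed here, share this pattern. The sorting looks at the changing bonds and at which of them share an atom, at nothing beyond in the molecule; the members hold up to 10 non-hydrogen atoms. The reactant is built on a ring of four carbons: C5, C8, the hydroxyl-bearing carbon and one methine carbon, which stands between C8 and the hydroxyl-bearing carbon. An epoxide is fused onto that ring, a three-membered ring of O7, C8 and the methine carbon. On the way to the product, C8-H8 breaks and C5-H8 forms. C5-C8 breaks as well, and the four-carbon ring is lost. C8-O7 rises to a double bond. At the saddle point, C5, C8 and H8 form a ring of three atoms, with O7 outside it. New in the product `[CH3:5][C@H](O)[C@H]1[C-:8]=[O+:7]1` are a methyl group, C5, on the hydroxyl-bearing carbon, and a three-membered ring whose O7 bears a formal positive charge and whose C8 bears a formal negative charge and no hydrogen. The two barriers told here count from the minimum at the reactant end of the path; in this class one molecule passes through the saddle point; all at B3LYP-D3(BJ)/def2-SVP in the gas phase, the geometries and harmonic frequencies too. The zero-point energy is the vibrational energy left at absolute zero; the saddle point's share less the starting point's is added to the electronic barrier. A correction of -3.6 kcal/mol leads from this step's barrier of 67.6 kcal/mol in electronic energy to 64.0 kcal/mol with zero-point energy. 199 steps counted for the class: a median correction of -4.3 kcal/mol, four in five between -5.3 kcal/mol and -3.2 kcal/mol; this step's correction lies inside that range. With 4.3 kcal/mol taken off, the electronic barrier met the barrier with zero-point energy within 1.1 kcal/mol in at least four of five counted steps; the same serves for a further step of the class. On this step the rule predicts 63.3 kcal/mol, the calculation finds 64.0 kcal/mol, 0.7 kcal/mol away, inside the margin.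

How often such an estimate holds was counted on some computed cases of the class; for further cases it may hold less often.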